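Student: If a paper quotes a barrier for this fragmentation, how far does that number depend on the level named beside it?

Tutor: Look at the ring of atoms in which the bonds change, and leave the energies for later. In `C=[CH:4][C@H:8](C)[C:5](=O)[NH:2]N` the carbon C8 carries a methyl group and is bonded both to the vinyl carbon C4 and to the carbonyl carbon C5, and C5 is bonded to the nitrogen N2 of the hydrazide. At the saddle point the reacting atoms N2, C4, C8 and C5 form a ring of four atoms. Within it, N2-C4 forms, C8-C4 breaks and N2-C5 breaks, while C8-C5 rises to a double bond. The vinyl group thus passes from carbon to nitrogen, and the molecule comes apart into `CC=C=O` and `C=CNN`. The whole step reads `C=[CH:4][C@H:8](C)[C:5](=O)[NH:2]N>>C[CH:8]=[C:5]=O.C=[CH:4][NH:2]N`.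

Now the energies need a convention, which I state once: the level is B3LYP-D3(BJ)/def2-SVP in the gas phase and the energies are given in electronic energy, unless something else is named; a barrier is counted from the minimum at the reactant end of the path. The saddle point and the minima on both sides of it were optimised at that level alone, and every other level is a single point on those same structures.

That leaves three questions. How high is the barrier at each level? What does the dispersion term do to it? And what does the change to the other named level do?

On the first question, on the geometries optimised at B3LYP-D3(BJ)/def2-SVP, the saddle point's and those of the minima on both sides, the barrier in electronic energy above the minimum at the reactant end of the path in the gas phase comes to 88.0 kcal/mol at B3LYP-D3(BJ)/def2-SVP, 88.8 kcal/mol at B3LYP/def2-SVP and 87.7 kcal/mol at M06-2X/def2-TZVP.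

The reaction energies belong in a paragraph of their own. For the geometry's own level the calculation finds a 38.9 kcal/mol reaction energy in electronic energy between the minima at the two ends of the path at B3LYP-D3(BJ)/def2-SVP in the gas phase. The single points yield a 37.4 kcal/mol reaction energy in electronic energy between the minima at the two ends of the path at B3LYP/def2-SVP//B3LYP-D3(BJ)/def2-SVP in the gas phase and a 38.7 kcal/mol reaction energy in electronic energy between the minima at the two ends of the path at M06-2X/def2-TZVP//B3LYP-D3(BJ)/def2-SVP in the gas phase.

Then come the shifts, in the same order of levels. On the second question, at B3LYP-D3(BJ)/def2-SVP, in electronic energy, the D3(BJ) dispersion term moves the barrier, counted from the minimum at the reactant end of the path, by 0.9 kcal/mol, which counts as about the same. On the third, in electronic energy in the gas phase, the change from B3LYP-D3(BJ)/def2-SVP to M06-2X/def2-TZVP//B3LYP-D3(BJ)/def2-SVP moves the barrier, counted from the minimum at the reactant end of the path, by 0.3 kcal/mol, which counts as about the same.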